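Good morning, everyone. Let us begin at the reactant end of the path, with the two molecules as they are drawn on the left of the arrow. Here is the reaction as a whole: `c1ccc([N+:6](=[CH2:7])[O-:4])cc1.O=C1OC[CH:1]=[CH:9]1>>O=C1OC[C@H:1]2[CH2:7][N:6](c3ccccc3)[O:4][C@@H:9]12`.

The step drawn here, read from left to right, is a 1,3-dipolar cycloaddition of a nitrone to an alkene.

Take the left-hand molecule, `[CH2:7]=[N+:6]([O-:4])c1ccccc1`, and read it atom by atom with me. C7 is a methylene end, joined by a double bond to N6. N6 carries the phenyl ring and O4. You can put a formal plus charge on N6 and a formal minus charge on O4, and the three atoms C7, N6 and O4 make up the dipole, with N6 as its middle atom.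

Now the right-hand molecule, `O=C1[CH:9]=[CH:1]CO1`. You are looking at a ring of five atoms: a carbonyl carbon, a ring oxygen, a methylene carbon, and then C1 and C9, which share the double bond. C1 is the alkene carbon next to the ring methylene, and C9 is the one next to the carbonyl carbon.

Next, read the right side of the arrow, `O=C1OC[C@H:1]2[CH2:7][N:6](c3ccccc3)[O:4][C@@H:9]12`. C7 is now bonded to C1, and O4 is now bonded to C9. So two bonds form, C7-C1 and O4-C9. C7-N6 drops to a single bond, and C1-C9 drops to a single bond. The product holds two fused rings of five atoms.

You need two conventions for the path. Barriers are counted from the complex of the two partners; unless something else is named they are given in electronic energy, in the gas phase, at B3LYP-D3(BJ)/def2-SVP. Bond orders are Wiberg bond orders in the IAO basis.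

Where does the transition state lie? The transition state is reached at 48% of the stretch of the path in which the bonds change. And how do C7-C1 and O4-C9 stand at that place? The point at 48% of the stretch of the path in which the bonds change has an electronic energy at B3LYP-D3(BJ)/def2-SVP in the gas phase of 16.2 kcal/mol above the complex of the two partners, with 2.11 Å for C7-C1 (bond order 0.42), 2.21 Å for O4-C9 (0.29).

How high is the transition state? The calculation gives a 16.2 kcal/mol barrier in electronic energy above the complex of the two partners at B3LYP-D3(BJ)/def2-SVP in the gas phase. Right beside it stands a 19.9 kcal/mol barrier in electronic energy above the complex of the two partners at ωB97M-V/def2-TZVP//B3LYP-D3(BJ)/def2-SVP in the gas phase.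

Is this transition state early or late? Early or late is judged here by the bond orders: on average the two forming bonds have come 37% of their way at the transition state (early under 40%, late over 60%), which makes it early; the place on the way, in per cent of the stretch, is a second measure. The path has a single stage.

At the transition state the reacting atoms C7, N6, O4, C9 and C1 form a ring of five atoms. The shape is exo: the rest of the alkene's ring, the ring that holds C1 and C9, points away from N6.

What do C7-C1 and O4-C9 look like at the close of the stretch? The point at 99% of the stretch of the path in which the bonds change has an electronic energy at B3LYP-D3(BJ)/def2-SVP in the gas phase of 11.5 kcal/mol below the complex of the two partners, with 1.57 Å for C7-C1 (bond order 0.95), 1.59 Å for O4-C9 (0.85).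

At 99% of that stretch the path is not yet at its end: the energy there lies 5.1 kcal/mol above the minimum at the product end of the path. The step as a whole has a reaction energy of -16.6 kcal/mol in electronic energy between the minima at the two ends of the path at B3LYP-D3(BJ)/def2-SVP in the gas phase.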